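`[BH3-:4][NH3+:8].COC[C:1](c1ccc(Br)cc1)=[O:9]>>[BH2:4][NH2:8].COC[C@H:1](c1ccc(Br)cc1)[OH:9]`

`[BH3-:4][NH3+:8].COC[C:1](c1ccc(F)cc1)=[O:9]>>[BH2:4][NH2:8].COC[C@@H:1](c1ccc(F)cc1)[OH:9]`

The two reactions shown share their class: either one, taken from left to right as drawn, is a transfer of two hydrogens from an amine borane to a carbonyl group.

Both reactions have the same amine borane on the left-hand side, with H4 on B4 and H8 on N8. The second molecule on that side, in the 4-bromophenyl member and the 4-fluorophenyl member alike, is an aryl ketone: C1 is double-bonded to O9 and bears a methoxymethyl chain and a halogen-substituted benzene ring. The right-hand side also holds two molecules: a boron-nitrogen compound, with B4 and N8 bonded to each other and two hydrogens on each, and a secondary alcohol, in which C1 bears the former H4 and O9 bears the former H8. Two bonds are new, H4-C1 and H8-O9. Two bonds are gone, B4-H4 and H8-N8. C1-O9 drops to a single bond, and C1 is a stereocentre on the right-hand side. The one group that is changed is the halogen on the ring: bromine in the 4-bromophenyl member, fluorine in the 4-fluorophenyl member. One ring carbon is bonded to C1 and is thus a neighbour of an atom whose bonds change. The halogen is on the ring carbon opposite, in the same place on both sides of each reaction, five bonds from C1.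

One definition serves both members: right-hand side less left-hand side, taken between the separate, relaxed molecules of the two sides; lower means further towards the negative; at 1.0 kcal/mol or less apart, two reaction energies are too close to call; only the level changes; the reaction energies stay electronic and in the gas phase; at neither level is a structure relaxed again: reactants and products stand as optimised at B3LYP-D3(BJ)/def2-SVP. Taken at B3LYP/def2-SVP, the reaction energy is -20.3 kcal/mol in the 4-bromophenyl member's case and -18.0 kcal/mol in the 4-fluorophenyl member's; the two differ by 2.3 kcal/mol, with the 4-bromophenyl member the lower. At B3LYP-D3(BJ)/def2-SVP, -19.5 kcal/mol is computed as the reaction energy of the 4-bromophenyl member, -17.6 kcal/mol as that of the 4-fluorophenyl member; the two differ by 1.9 kcal/mol, with the 4-bromophenyl member the lower. The 4-fluorophenyl member's reaction energy less the 4-bromophenyl member's equals the energy of an exchange on paper, in which the 4-fluorophenyl member's reaction runs forwards and the 4-bromophenyl member's backwards. The shifts from B3LYP/def2-SVP to B3LYP-D3(BJ)/def2-SVP are +0.8 kcal/mol (the 4-bromophenyl member) and +0.4 kcal/mol (the 4-fluorophenyl member); with its sign, the difference is +2.3 kcal/mol before and +1.9 kcal/mol after the change, 0.4 kcal/mol apart. For 271 pairs from 249 reactions of the class, the median shift of a reaction energy is 0.5 kcal/mol in size, the median change of a difference 0.3 kcal/mol; eight in ten differences change by 0.6 kcal/mol or less; 202 pairs can be ranked at B3LYP/def2-SVP, and at B3LYP-D3(BJ)/def2-SVP the ranking is unchanged in 187, reversed in none and lost, as too close, in 15; that count includes this pair. If a further pair from the class is to be judged, take the difference as it stands at B3LYP/def2-SVP and use that value at B3LYP-D3(BJ)/def2-SVP: eight pairs out of ten stay within 0.6 kcal/mol; of the 202 ranked pairs the ranking survives in 187; single reaction energies are shifted more, but less than twice as much: 0.5 kcal/mol against 0.3 kcal/mol in the median; whether either level is right in itself, these counts do not say. For this pair the rule is off by 0.4 kcal/mol, a miss within the 0.6 kcal/mol that covers eight pairs in ten; the ranking is the same both times: the 4-bromophenyl member lies lower at B3LYP/def2-SVP and at B3LYP-D3(BJ)/def2-SVP.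

How often such an estimate holds was counted on some computed cases of the class; for further cases it may hold less often.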